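`C=C/C=C/[c:8]1o[cH:7][cH:4][cH:2]1.O=C1C=C(Br)C(=O)[CH:1]=[CH:9]1`

Look at the two partners before anything else. One is a five-membered ring with an oxygen in it. C8, right next to that oxygen, carries a butadienyl chain, and C7, on the other side of the oxygen, carries a hydrogen. The other partner is a six-membered ring with two ketone groups. C1 and C9 are the two carbons of one ring double bond, each carries a hydrogen, and each sits next to a ketone carbon. The bromine sits on the other ring double bond, on neither C1 nor C9.

The step as drawn: `C=C/C=C/[c:8]1o[cH:7][cH:4][cH:2]1.O=C1C=C(Br)C(=O)[CH:1]=[CH:9]1>>C=C/C=C/[C@@:8]12O[C@@H:7]([CH:4]=[CH:2]1)[C@@H:1]1C(=O)C(Br)=CC(=O)[C@H:9]21`.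

The step drawn here, read from left to right, is a Diels-Alder reaction.

Two bonds form, C8-C9 and C7-C1. C9-C1 drops to a single bond, C8-C2 and C4-C7 each drop to a single bond, and C2-C4 rises to a double bond. At the saddle point the reacting atoms form a ring of six atoms, and the arrangement is exo. The saddle point and the minima on both sides were optimised at B3LYP-D3(BJ)/def2-SVP, and each other level is a single point on those geometries. How high is the barrier, and how far does the number differ from level to level? What happens to the reaction energy?

The setting, unless another is named: electronic energy, B3LYP-D3(BJ)/def2-SVP, the gas phase, with a barrier measured from the separated molecules.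

Start with the shifts, and with the dispersion term: at B3LYP-D3(BJ)/def2-SVP, in electronic energy, the D3(BJ) dispersion term lowers the barrier, counted from the separated molecules, by 13.0 kcal/mol. Now the other basis set: with B3LYP-D3(BJ)/def2-SVP as the reference, B3LYP-D3(BJ)/6-31G(d)//B3LYP-D3(BJ)/def2-SVP gives a barrier, counted from the separated molecules, that is 1.1 kcal/mol lower, in electronic energy in the gas phase. The next level is the same basis set with plain B3LYP: with B3LYP-D3(BJ)/def2-SVP as the reference, B3LYP/6-31G(d)//B3LYP-D3(BJ)/def2-SVP gives a barrier, counted from the separated molecules, that is 12.0 kcal/mol higher, in electronic energy in the gas phase. The last level carries another functional and another basis set: with B3LYP-D3(BJ)/def2-SVP as the reference, M06-2X/def2-TZVP//B3LYP-D3(BJ)/def2-SVP gives a barrier, counted from the separated molecules, that is 5.1 kcal/mol higher, in electronic energy in the gas phase.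

Now the barriers themselves. The calculation gives an 11.2 kcal/mol barrier at B3LYP-D3(BJ)/def2-SVP in the gas phase, in electronic energy, above the separated molecules for this saddle point. Next comes a 24.2 kcal/mol barrier at B3LYP/def2-SVP//B3LYP-D3(BJ)/def2-SVP in the gas phase, in electronic energy, above the separated molecules. Then comes a 10.1 kcal/mol barrier at B3LYP-D3(BJ)/6-31G(d)//B3LYP-D3(BJ)/def2-SVP in the gas phase, in electronic energy, above the separated molecules. After that stands a 23.2 kcal/mol barrier at B3LYP/6-31G(d)//B3LYP-D3(BJ)/def2-SVP in the gas phase, in electronic energy, above the separated molecules. Last comes a 16.3 kcal/mol barrier at M06-2X/def2-TZVP//B3LYP-D3(BJ)/def2-SVP in the gas phase, in electronic energy, above the separated molecules.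

Now the reaction energies. For the step as drawn, the computed starting entry is a reaction energy of -0.5 kcal/mol at B3LYP-D3(BJ)/def2-SVP in the gas phase, in electronic energy, between the separate, relaxed molecules of the two sides. Next comes a reaction energy of 10.8 kcal/mol at B3LYP/def2-SVP//B3LYP-D3(BJ)/def2-SVP in the gas phase, in electronic energy, between the separate, relaxed molecules of the two sides. Then comes a reaction energy of -1.8 kcal/mol at B3LYP-D3(BJ)/6-31G(d)//B3LYP-D3(BJ)/def2-SVP in the gas phase, in electronic energy, between the separate, relaxed molecules of the two sides. After that stands a reaction energy of 9.5 kcal/mol at B3LYP/6-31G(d)//B3LYP-D3(BJ)/def2-SVP in the gas phase, in electronic energy, between the separate, relaxed molecules of the two sides. Last comes a reaction energy of -2.8 kcal/mol at M06-2X/def2-TZVP//B3LYP-D3(BJ)/def2-SVP in the gas phase, in electronic energy, between the separate, relaxed molecules of the two sides.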